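Two bonds have to be made and two broken in `[CH3:2][OH:7].COC(=O)c1ccc(/[CH:5]=[N:1]/C)cc1>>[CH2:2]=[O:7].COC(=O)c1ccc([CH2:5][NH:1]C)cc1`: H2-C5 and H7-N1 form, and H2-C2 and O7-H7 break. The alcohol supplies both hydrogens, H2 from its carbon C2 and H7 from its oxygen O7. The second reactant is an imine: C5 and N1 are the two ends of its double bond, N1 bears a methyl group, and C5 stands on a benzene ring of six carbons, with a methyl ester group para to C5. The two hydrogens cross between the molecules along matching ends, carbon to carbon and oxygen to nitrogen: H2 passes from C2 to C5, and H7 passes from O7 to N1. Two further bonds change order in the same step. C2-O7 rises to a double bond, and the alcohol becomes formaldehyde, with C2 keeping its two remaining hydrogens and O7 left with C2 as its sole neighbour. C5-N1 drops to a single bond, and the imine becomes a secondary amine: C5 is now a methylene group between the ring and N1, and N1 carries the former H7, the methyl group and C5. The ring and the ester group appear unchanged on the right-hand side, and every species as drawn is neutral, so the step exchanges two hydrogens between two neutral molecules and yields two neutral molecules. The alcohol is oxidised and the imine is reduced. What remains open is the height of the barrier to this exchange.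

Energies are electronic, at B3LYP-D3(BJ)/def2-SVP; the barrier is counted from the complex of the two partners; each number in a solvent rests on single points at the gas-phase geometries and is set against the gas phase; 0.5 kcal/mol or less counts as about the same. The calculation finds a barrier of 34.8 kcal/mol in the gas phase. The conductor-like model lowers the barrier by 1.1 kcal/mol in acetonitrile and lowers it by 0.6 kcal/mol in toluene. SMD lowers the barrier by 1.3 kcal/mol in acetonitrile and lowers it by 0.3 kcal/mol in toluene: the second counts as about the same as in the gas phase. For each solvent the two continuum models, the conductor-like one and SMD, give barriers within 0.5 kcal/mol of each other. Charges are IAO charges. The named atoms are C2, O7, H7 and H2 of the alcohol and C5 and N1 of the imine, and the bonds that change at them are H2-C5, H7-N1, H2-C2, O7-H7, C2-O7 and C5-N1. The named atoms bear 0.24 e less charge, whatever its sign, at the transition state than at the reactant end of the path. In every 100 steps computed alike whose named atoms bear over 0.10 e less charge, signs aside, at the transition state, acetonitrile in the conductor-like model lowers the barrier in 31, raises it in 34 and leaves it about the same in 35: this step belongs to the 31 with the lower barrier; in SMD acetonitrile lowers this step's barrier.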